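`O=C1CC[N+:5](=[CH2:1])[N-:3]1.C[C:9]([N+](=O)[O-])=[CH2:2]`

Note to self: two bonds have to be made here, C1-C2 and N3-C9. Nothing has to break outright, but C1-N5 drops to a single bond and C2-C9 drops to a single bond. The reaction is `O=C1CC[N+:5](=[CH2:1])[N-:3]1.C[C:9]([N+](=O)[O-])=[CH2:2]>>C[C@@:9]1([N+](=O)[O-])[N:3]2C(=O)CC[N:5]2[CH2:1][CH2:2]1`.

As drawn, from left to right, this step is a 1,3-dipolar cycloaddition of an azomethine imine to an alkene.

Reading the left partner: C1 is a methylene carbon, double-bonded to N5, and N5 carries the formal plus charge. N3 is bonded to N5, carries the formal minus charge and is also bonded to the carbonyl carbon. This partner has one five-membered ring. The two ring methylene groups between the carbonyl carbon and N5 keep their bonds as drawn. On the right, C2 is the methylene end of the alkene. C9 is the other alkene carbon, and it bears the methyl group and the nitro group. The new bonds tie C1 to C2 and N3 to C9, so C9 ends up bonded to the methyl group, the nitro group, N3 and C2. The product is two five-membered rings sharing the nitrogen-nitrogen bond, with the carbonyl group in one ring and the nitro and methyl groups on the other.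

The structures leave the path itself open, so I'll take each question where the path reaches it. For the energies, unless something else is named, an energy here is an electronic energy at B3LYP-D3(BJ)/def2-SVP in the gas phase and a barrier is counted from the complex of the two partners. Charges are IAO charges and bond orders are Wiberg bond orders in the IAO basis.

The atoms to watch are C1, C2, N3 and C9. In the calculation, 1% into the stretch of the path in which the bonds change, the electronic energy at B3LYP-D3(BJ)/def2-SVP in the gas phase stands at 3.5 kcal/mol above the complex of the two partners; C1-C2 is 2.74 Å long (bond order 0.07), N3-C9 is 2.73 Å long (0.04).

Where does the transition state lie? The transition state is reached at 33% of the stretch of the path in which the bonds change. And how far have the bond changes come there? Judged by how far the bond changes have come at the transition state, 32% on average (under 40% early, over 60% late), the transition state is early; the per cent of the stretch says where it lies on the way, which is another measure. The climb to this saddle point comes out as a barrier of 9.8 kcal/mol at B3LYP-D3(BJ)/def2-SVP in the gas phase, in electronic energy, above the complex of the two partners. Beside it stands a barrier of 14.2 kcal/mol at ωB97M-V/def2-TZVP//B3LYP-D3(BJ)/def2-SVP in the gas phase, in electronic energy, above the complex of the two partners.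

Which of the two new bonds has come further at that saddle point? C1-C2 is further along than N3-C9 at the transition state. Do C1-C2 and N3-C9 change together or one after the other? Along the path N3-C9 lags behind C1-C2. For C1-C2 the computed path says that C1-C2 reaches half of its change at 35% of the stretch of the path in which the bonds change. For N3-C9 it says that N3-C9 reaches half of its change at 66% of that stretch. Along the path the bonds change in one stage.

N3 and C9 are the atoms to look at next. Further along, 76% into the stretch of the path in which the bonds change, the electronic energy at B3LYP-D3(BJ)/def2-SVP in the gas phase stands at 6.6 kcal/mol below the complex of the two partners; C1-C2 is 1.58 Å long (bond order 0.94), N3-C9 is 1.80 Å long (0.69).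

The path goes on beyond the point at 76% of that stretch: the energy there is still 25.5 kcal/mol above the minimum at the product end of the path. The step comes out with a -32.1 kcal/mol reaction energy at B3LYP-D3(BJ)/def2-SVP in the gas phase, in electronic energy, between the minima at the two ends of the path.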